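Let us take the board as somebody would who has only the structures in front of them: `C1CC1[N+:6](=[CH2:7])[O-:4].CN(C)/[CH:5]=[CH:3]/C#N>>CN(C)[C@@H:5]1[CH2:7][N:6](C2CC2)[O:4][C@H:3]1C#N`. The forecaster thought first of the alkene. It reasoned that the dimethylamino group on C5 would push electron density toward C3 and that the cyano group on C3 would pull it. C3 would then be the electron-rich end of the double bond, and C5 would be the electron-poor end.

Let us pause on that thought and name what we are looking at. The step drawn here, read from left to right, is a 1,3-dipolar cycloaddition of a nitrone to an alkene. Partner A is `[CH2:7]=[N+:6]([O-:4])C1CC1`, which bears O4, N6 and C7, and partner B is `CN(C)/[CH:5]=[CH:3]/C#N`, which bears C3 and C5. We read off the drawing that the product holds a five-membered ring of C3, C5, C7, N6 and O4. Two bonds form, C7-C5 and O4-C3. C7 goes onto the carbon with the dimethylamino group, and O4 goes onto the carbon with the cyano group.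

Now back to the forecaster. It judged that this pairing would run against that polarity of the alkene. It expected this to be the less favorable way round, with a barrier raised for that reason. It reasoned that the cost of bringing two molecules together would come on top. The forecaster argued that neither bond would get a strong head start, since the push and pull would oppose the pairing. It pictured both forming bonds at roughly the same degree of completion. It thought that carbon-oxygen bonds run shorter than carbon-carbon bonds, so it expected O4-C3 to sit slightly under C7-C5. Both contacts should lie in the typical range for a transition state that is neither early nor late. The forecaster concluded that this transition state would be central.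

Now we open the calculation at the saddle point. It carries a single imaginary frequency of 433i cm-1, and the path has a single stage. We start with the carbon-carbon contact, where the optimised structure has a C7-C5 distance of 1.89 Å at the transition state. The forecast of 2.20 Å for C7-C5 is 0.31 Å longer than the calculated value. On the oxygen side we find an O4-C3 distance of 2.30 Å. The forecast of 2.18 Å for O4-C3 is 0.12 Å shorter than the calculated value and counts as a hit. But the guess that O4-C3 would be the shorter of the two contacts does not hold. In the finished ring we read a C7-C5 distance of 1.54 Å at the product end of the path and an O4-C3 distance of 1.44 Å.

How far have the bonds come at the saddle point? Bond orders are Wiberg bond orders in the IAO basis and charges are IAO charges, at B3LYP-D3(BJ)/def2-SVP. We write down C7-C5 with a bond order of 0.56 at the transition state and O4-C3 with a bond order of 0.28. In the old skeleton the board shows C7-N6 with a bond order of 1.24, N6-O4 with a bond order of 1.28 and C5-C3 with a bond order of 1.30. In terms of progress, C7-C5 stands at 58% of its change in bond order, and O4-C3 stands at 30% of its change in bond order. On average the two forming bonds stand at 44% of their change in bond order. The blind forecast that the transition state would be central holds: this is a central transition state. Setting the pair side by side, C7-C5 is further along than O4-C3 at the transition state. The motion across the saddle point tells us this too: of the stretching of the two forming bonds in the imaginary mode, C7-C5 makes up 84%. The two bonds are thus less evenly advanced than the forecaster pictured.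

Now the frontier orbitals, where the gap from the HOMO of partner B to the LUMO of partner A at B3LYP-D3(BJ)/def2-SVP, 5.2 eV, is smaller than the gap from the HOMO of partner A to the LUMO of partner B at B3LYP-D3(BJ)/def2-SVP, 5.7 eV.

We want energies next, and we fix the convention on the board. Unless something else is named, an energy here is a free energy (harmonic, 1 M) at ωB97M-V/def2-TZVP on geometries from B3LYP-D3(BJ)/def2-SVP in the gas phase and a barrier is counted from the separated molecules. Let us write the two ends of the path down: the calculation gives a reaction energy of -5.9 kcal/mol at ωB97M-V/def2-TZVP//B3LYP-D3(BJ)/def2-SVP in the gas phase, in free energy (harmonic, 1 M), between the separate, relaxed molecules of the two sides. Reaching the saddle point costs the partners something, and we can split that cost. The 16.2 kcal/mol of electronic energy to distort partner A, the 19.0 kcal/mol of electronic energy to distort partner B and the electronic interaction energy of -17.3 kcal/mol between them add up to the barrier of 17.9 kcal/mol in electronic energy above the separated molecules at B3LYP-D3(BJ)/def2-SVP in the gas phase. Back in the convention we fixed on the board, the climb comes out as a barrier of 35.6 kcal/mol at ωB97M-V/def2-TZVP//B3LYP-D3(BJ)/def2-SVP in the gas phase, in free energy (harmonic, 1 M), above the separated molecules. The blind forecast of 24.0 kcal/mol for the barrier in free energy (harmonic, 1 M) above the separated molecules at ωB97M-V/def2-TZVP//B3LYP-D3(BJ)/def2-SVP in the gas phase lies 11.6 kcal/mol under the calculated value.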